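`CC(=O)[CH:6]=[N+:8]=[N-:4].COC[CH:7]=[S:9]`

An acetyl group sits on C6, the diazo carbon of `CC(=O)C=[N+]=[N-]`, and a methoxymethyl group sits on C7, the thiocarbonyl carbon of `COCC=S`; each of these two carbons also carries one hydrogen. The step as drawn is `CC(=O)[CH:6]=[N+:8]=[N-:4].COC[CH:7]=[S:9]>>COC[C@@H:7]1[N:4]=[N:8][C@@H:6](C(C)=O)[S:9]1`. As drawn, from left to right, this step is a 1,3-dipolar cycloaddition of a diazo compound to a thiocarbonyl group. The left side holds two separate neutral molecules, a diazo ketone and a thioaldehyde. The diazo ketone contains the three-atom chain C6, N8, N4, drawn with two double bonds, a formal positive charge on the inner nitrogen N8 and a formal negative charge on the terminal nitrogen N4. The thioaldehyde contributes C7 and S9, joined by a double bond. The right side is one molecule, `COC[C@@H:7]1[N:4]=[N:8][C@@H:6](C(C)=O)[S:9]1`, with a five-membered ring of one sulfur, two nitrogen and two carbon atoms and no formal charges. Read round that ring, the atoms stand in the sequence S9, C6, N8, N4, C7. Two bonds are new: C6-S9 joins the diazo carbon to sulfur, and N4-C7 joins the terminal nitrogen to the thiocarbonyl carbon. No atom leaves, and no bond is gone outright. C6-N8 drops to a single bond, and S9-C7 drops to a single bond. The drawing of the product gives C6 and C7 each a defined configuration, as two stereocentres. Throughout this class two molecules become one; the two reaction energies told here are taken between the separate, relaxed molecules of the two sides, as the product side's energy less the reactant side's; everything here is at B3LYP-D3(BJ)/def2-SVP in the gas phase, the geometries and harmonic frequencies too. This step has an electronic reaction energy of -24.3 kcal/mol; with zero-point energy it stands at -20.5 kcal/mol: a correction of +3.8 kcal/mol. Every vibration keeps some energy even at absolute zero, its zero-point energy; where two molecules join, part of their translation and rotation turns into new vibrations, which add to the product side's zero-point energy. For the 22,029 computed steps of whatever class in which two molecules become one, the largest with 28 non-hydrogen atoms, the median of the corrections is +4.5 kcal/mol and four in five fall between +3.4 kcal/mol and +5.6 kcal/mol; without a class to go by, the estimate is the electronic reaction energy plus 4.5 kcal/mol, give or take 1.1 kcal/mol. That margin comes from the classes counted, most of them cycloadditions, and holds less often outside them. Counting this class alone, 71 steps give a median correction of +4.0 kcal/mol, four in five between +3.4 kcal/mol and +4.7 kcal/mol; this step lies inside that range. The reaction energy with zero-point energy of a further step of this class is estimated by its electronic reaction energy plus 4.0 kcal/mol, the margin being 0.7 kcal/mol (how far that range reaches from its median); it is the correction's spread that the margin measures: how accurate the reaction energy is at this level is another matter. Worked on this step, the rule by the count of molecules gives -19.8 kcal/mol; computed: -20.5 kcal/mol; 0.7 kcal/mol apart, inside the count's margin of 1.1 kcal/mol. With the class's median instead, -24.3 kcal/mol plus 4.0 kcal/mol makes -20.3 kcal/mol, 0.2 kcal/mol away from the computed -20.5 kcal/mol, inside the class's margin of 0.7 kcal/mol; on this step the class's rule is the closer of the two.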